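On seeing the structures the forecaster thought of a ring. The reaction as drawn is `C=[C:2](/[C:9](N)=[CH:4]\[NH2:6])[CH2:5]O>>O[CH3:5].[H]/[N:6]=[CH:4]/[C:9](N)=[C:2]=C`. On the left, N6 carries H6 and is bonded to C4, C4 is double-bonded to C9, C9 bears an amino group and is joined to C2, and C2 carries a methylene end and the hydroxymethyl carbon C5. On the right stand methanol and an allene with an imine at one end. Reading the drawing, C5-H6 forms, and N6-H6 and C5-C2 break. N6-C4 rises to a double bond, C9-C4 drops to a single bond and C9-C2 rises to a double bond.

The forecaster pictured six atoms in that ring: H6, N6, C4, C9, C2 and C5. It mistakenly called the step a retro-ene fragmentation; H6 goes to a saturated carbon rather than to the end of a double bond, and the step is a conjugate elimination of methanol. The forecaster reasoned that H6 would pass from N6 to C5 and that C5-C2 would break in the same event. It pictured electrons running from the nitrogen lone pair through the enamine double bond toward C2. The amino group on C9 was thought to help that push and to ease the carbon-carbon cleavage, probably mistakenly, since that group donates toward C4, against the push. The forecaster thought the allene in the product would count against the step. The forecaster argued that a strong carbon-carbon single bond would have to be largely broken at the transition state. On the forecaster's retro-ene reading, the barrier should then lie in the range of concerted retro-ene fragmentations that break a carbon-carbon bond. The forecaster judged that C5-C2 would have to be well stretched before H6 could land on C5. For that reason the transition state should lie past the midpoint, with H6 well on its way to carbon. It guessed one length for the forming C5-H6 bond and another for the breaking N6-H6 bond, and it judged the transition state to be late.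

Now for the calculation, and the energy comes first. The level is M06-2X/def2-TZVP//B3LYP-D3(BJ)/def2-SVP in the gas phase and the energies are given in electronic energy, unless something else is named; a barrier is counted from the minimum at the reactant end of the path. The calculation arrives at an 82.2 kcal/mol barrier in electronic energy above the minimum at the reactant end of the path at M06-2X/def2-TZVP//B3LYP-D3(BJ)/def2-SVP in the gas phase. The blind forecast of 42.0 kcal/mol for the barrier in electronic energy above the minimum at the reactant end of the path at M06-2X/def2-TZVP//B3LYP-D3(BJ)/def2-SVP in the gas phase came out 40.2 kcal/mol too low. Between the two ends of the step stands a 33.1 kcal/mol reaction energy in electronic energy between the minima at the two ends of the path at M06-2X/def2-TZVP//B3LYP-D3(BJ)/def2-SVP in the gas phase.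

Next comes the structure at the saddle point, which has a single imaginary frequency of 1059i cm-1. Of the stretching of the three forming and breaking bonds in the imaginary mode, C5-H6 makes up 59%, and of the stretching of the three forming and breaking bonds in the imaginary mode, N6-H6 makes up 40%. The carbon-carbon bond has its own entry in that mode: of the stretching of the three forming and breaking bonds in the imaginary mode, C5-C2 makes up 1%.

Start with the moving hydrogen on its nitrogen side. That bond begins with N6-H6 at 1.02 Å at the reactant end of the path, and next comes N6-H6 at 1.19 Å at the transition state. The forecast of 1.30 Å for N6-H6 came out 0.11 Å too long. Now the carbon side of the same hydrogen. For the new bond the path ends with C5-H6 at 1.11 Å at the product end of the path, and it passes through C5-H6 at 1.55 Å at the transition state. The forecast of 1.40 Å for C5-H6 came out 0.15 Å too short. The carbon-carbon bond begins with C5-C2 at 1.52 Å at the reactant end of the path, and next comes C5-C2 at 2.50 Å at the transition state.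

Lengths are one measure, and a chemist also wants to see the bonding itself. The charges are IAO charges and the bond orders are of Wiberg's kind, in the IAO basis, at B3LYP-D3(BJ)/def2-SVP. The three bonds that form or break carry a bond order of 0.32 for C5-H6 at the transition state, a bond order of 0.58 for N6-H6 and a bond order of 0.25 for C5-C2. The three bonds along the chain that change order carry a bond order of 1.43 for N6-C4, a bond order of 1.29 for C9-C4 and a bond order of 1.46 for C9-C2.

The charges come next, atom by atom. The hydroxymethyl carbon starts with a charge of -0.02 e on C5 at the reactant end of the path, and next comes a charge of -0.20 e on C5 at the transition state. The nitrogen starts with a charge of -0.48 e on N6 at the reactant end of the path, and next comes a charge of -0.41 e on N6 at the transition state. The moving hydrogen starts with a charge of 0.25 e on H6 at the reactant end of the path, and next comes a charge of 0.21 e on H6 at the transition state.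

What remains is the look of the transition state. The path has a single stage. Along the path C5-C2 changes before C5-H6, and along the path N6-H6 lags behind C5-C2. C5-H6 stands at 33% of its change in bond order at the transition state, N6-H6 stands at 36% of its change in bond order, and C5-C2 stands at 75% of its change in bond order. On average the three forming and breaking bonds stand at 48% of their change in bond order. The blind forecast that the transition state would be late does not hold: the saddle point is central.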